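The question is which bonds change, in what sequence and at what cost, in the step `COc1cccc([C@H:2]([F:1])[CH2:6][SiH2:8]C)c1>>COc1cccc([CH:2]=[CH2:6])c1.C[SiH2:8][F:1]`.

C2 carries F1, one hydrogen and the aryl ring, and that ring bears a methoxy group in the meta position. The neighbouring carbon C6 is a methylene group bonded to Si8, and Si8 carries a methyl group and two hydrogens. Si8-F1 forms, Si8-C6 and C2-F1 break, and C6-C2 rises to a double bond. The step drawn here, read from left to right, is a four-centre beta-elimination of a 2-substituted ethylsilane.

The forecaster reasoned that C2-F1 would be the hardest bond here to stretch. It expected the aryl ring to help carry a positive charge building on C2, with the methoxy group adding only a modest share. The silicon on C6 should help through the Si8-C6 bond, and Si8 should accept the leaving fluorine directly. From these structures one would expect C2-F1 to change first and Si8-C6 to lag. The forecaster concluded that this lag should divide the path into two recognisable stages. The transition state should stand central, since C2-F1 would be much stretched and the later events would not yet be advanced. The forecaster judged the height of the barrier from the four centres and the strong bond to break.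

Unless the sentence names something else, read every energy as electronic energy at B3LYP-D3(BJ)/def2-SVP in the gas phase and every barrier as measured from the minimum at the reactant end of the path. By bond order is meant the Wiberg bond order in the IAO basis, by charge the IAO charge.

On the way up, the atoms to watch are Si8 and F1: once 24% of the stretch of the path in which the bonds change lies behind, the electronic energy at B3LYP-D3(BJ)/def2-SVP in the gas phase has come to 15.6 kcal/mol above the minimum at the reactant end of the path; Si8-F1 measures 2.18 Å (bond order 0.13), Si8-C6 measures 1.93 Å (0.83), C2-F1 measures 1.51 Å (0.73). Where does the transition state lie? The transition state comes at 52% of the stretch of the path in which the bonds change. There the bond to watch is Si8-C6: once 52% of the stretch of the path in which the bonds change lies behind, the electronic energy at B3LYP-D3(BJ)/def2-SVP in the gas phase has come to 31.7 kcal/mol above the minimum at the reactant end of the path; Si8-F1 measures 1.90 Å (bond order 0.34), Si8-C6 measures 2.07 Å (0.57), C2-F1 measures 1.95 Å (0.28). From the point at 52% of that stretch the energy has 49.2 kcal/mol yet to fall to the minimum at the product end of the path. The step as a whole shows a reaction energy of -17.5 kcal/mol between the minima at the two ends of the path, in electronic energy at B3LYP-D3(BJ)/def2-SVP in the gas phase.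

How high is the climb? It comes out as a barrier of 30.1 kcal/mol above the minimum at the reactant end of the path, in electronic energy at ωB97M-V/def2-TZVP//B3LYP-D3(BJ)/def2-SVP in the gas phase. Beside it stands a barrier of 31.7 kcal/mol above the minimum at the reactant end of the path, in electronic energy at B3LYP-D3(BJ)/def2-SVP in the gas phase. On that height, the blind forecast of 30.0 kcal/mol for the barrier in electronic energy above the minimum at the reactant end of the path at B3LYP-D3(BJ)/def2-SVP in the gas phase was 1.7 kcal/mol too low, which counts as a hit.

How does the saddle point stand in terms of bond change? The blind forecast that the transition state would be central holds: at the transition state the three forming and breaking bonds stand, on average, at 51% of their change in bond order; under 40% counts as early and over 60% as late, so it is central; the per cent of the stretch measures something else, the place on the way.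

Do C2-F1 and Si8-C6 change together or one after the other? The blind forecast that C2-F1 would change before Si8-C6 along the path holds: along the path Si8-C6 lags behind C2-F1. Along the stretch, C2-F1 reaches half of its change at 44% of the stretch of the path in which the bonds change, and Si8-C6 reaches half of its change at 60% of that stretch. For the bond being made, Si8-F1 reaches half of its change at 53% of that stretch. C2-F1 is further along than Si8-C6 at the transition state.

As to the shape of the path, the blind forecast that the path would run in two stages does not hold: the path runs in one stage.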